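Student: How high is the barrier of this hydrogen shift, and how far does it depend on the kind of calculation?

Tutor: Let us read the groups off the structures as drawn, `C[Si](C)(C)C[CH2:2][C:5][N:1](C)C>>C[Si](C)(C)C/[CH:2]=[CH:5]/[N:1](C)C`. C5 is the carbene carbon: it has two neighbours, N1 and C2, and it carries no hydrogen. N1 bears two methyl groups, which makes the substituent on C5 a dimethylamino group. C2, the neighbouring carbon, is a methylene carbon: it bears H2, a second hydrogen and a trimethylsilylmethyl group, that is, a further methylene joined to a silicon atom with three methyl groups. The step drawn here, read from left to right, is a 1,2-shift of hydrogen in a singlet carbene. Now take the bonds one at a time, with the labels in view. H2 sits on C2 in the reactant and on C5 in the product: the H2-C5 bond forms and the H2-C2 bond breaks, in the same step. The C2-C5 bond rises to a double bond. N1-C5 is drawn as a single bond on both sides of the arrow. The silicon atom is linked to C2 through the further methylene, and the chain from silicon to C5 runs through two carbons; none of the bonds in that group is among those that change. No ring appears on either side. The new double bond is drawn trans: C5 now bears the former H2 and the dimethylamino group, and C2 bears its remaining hydrogen and the trimethylsilylmethyl group.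

Gas phase, electronic energies, barriers from the reactant at its lowest located minimum; the geometries come from B3LYP-D3(BJ)/def2-SVP. The barrier of this step: 26.7 kcal/mol at B3LYP/def2-SVP; 28.2 kcal/mol at B3LYP-D3(BJ)/def2-SVP; the move, +1.5 kcal/mol. Among the 117 steps of its class computed alike the median move is +0.3 kcal/mol; between 0.0 kcal/mol and +1.3 kcal/mol lie eight of ten: this step lies over the upper end of that span. The class's median move, +0.3 kcal/mol, is small: what counts on a next step of this class computed alike is the allowance: the barrier at B3LYP/def2-SVP with the median added came within 1.0 kcal/mol of the barrier at B3LYP-D3(BJ)/def2-SVP in eight of ten or more of these steps. On this step itself 26.7 kcal/mol with the median added gives 27.0 kcal/mol, 1.2 kcal/mol from the 28.2 kcal/mol at B3LYP-D3(BJ)/def2-SVP: outside that allowance; taken as it is, the barrier at B3LYP/def2-SVP misses that at B3LYP-D3(BJ)/def2-SVP by 1.5 kcal/mol; this step is one of the 117 steps counted.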